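In the five-membered ring of `Cl[C:2]1=[CH:1]C[CH:3]=[CH:9]1`, chlorine sits on C2, next to the ring end C1, and a methylene group links C1 to the other ring end, C3. The aldehyde `COc1ccccc1[CH:7]=[O:8]` carries an aryl ring on its carbonyl carbon C7, with a methoxy group in the ortho position of that ring. The two molecules combine as drawn: `Cl[C:2]1=[CH:1]C[CH:3]=[CH:9]1.COc1ccccc1[CH:7]=[O:8]>>COc1ccccc1[C@H:7]1[C@H:3]2C[C@H:1]([C:2](Cl)=[CH:9]2)[O:8]1`. The step drawn here, read from left to right, is a hetero-Diels-Alder reaction of a diene with a heterodienophile.

From the drawing, C3-C7 and C1-O8 form, and C7-O8 drops to a single bond. In the ring, C9-C2 rises to a double bond, while C2-C1 and C3-C9 drop to single bonds. The reacting atoms form a ring of six atoms at the transition state, and the path is exo.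

The forecaster reasoned that a strong carbon-oxygen pi bond and a mediocre orbital match would make the unactivated aldehyde a poor partner. The chlorine on C2 was thought to retard the diene slightly. The ortho methoxy group should make the carbonyl less electrophilic and push the barrier up somewhat. The barrier should then exceed that of an ordinary all-carbon cycloaddition of this kind of diene. For the overall energy, the forecaster reasoned that a reactive ring diene would make the step run downhill. The lost carbonyl pi bond and the lost conjugation between aldehyde and aryl ring should keep it less downhill than with an alkene partner.

How high is the saddle point? In what comes next, unless something else is named, an energy here is an electronic energy at ωB97M-V/def2-TZVP on geometries from B3LYP-D3(BJ)/def2-SVP in the gas phase and a barrier is counted from the separated molecules. The calculation finds a 21.6 kcal/mol barrier at ωB97M-V/def2-TZVP//B3LYP-D3(BJ)/def2-SVP in the gas phase, in electronic energy, above the separated molecules. The blind forecast of 27.0 kcal/mol for the barrier in electronic energy above the separated molecules at ωB97M-V/def2-TZVP//B3LYP-D3(BJ)/def2-SVP in the gas phase was 5.4 kcal/mol too high.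

The same saddle point carries other numbers once the energy is of another kind. The first correction brings a 23.4 kcal/mol barrier at ωB97M-V/def2-TZVP//B3LYP-D3(BJ)/def2-SVP in the gas phase, in electronic energy with zero-point energy, above the separated molecules. The next entry on the ladder is a 22.7 kcal/mol barrier at ωB97M-V/def2-TZVP//B3LYP-D3(BJ)/def2-SVP in the gas phase, in enthalpy, above the separated molecules. The free energy of activation is the difference in Gibbs free energy between the saddle point and the starting molecules, the quantity that enters a rate constant. For this step the computed value is a 37.0 kcal/mol barrier at ωB97M-V/def2-TZVP//B3LYP-D3(BJ)/def2-SVP in the gas phase, in free energy (harmonic, 1 atm), above the separated molecules. Treating the low modes differently leads to a 37.9 kcal/mol barrier at ωB97M-V/def2-TZVP//B3LYP-D3(BJ)/def2-SVP in the gas phase, in free energy (low modes after Grimme, 1 atm), above the separated molecules. Changing the standard state leads to a 35.1 kcal/mol barrier at ωB97M-V/def2-TZVP//B3LYP-D3(BJ)/def2-SVP in the gas phase, in free energy (harmonic, 1 M), above the separated molecules and a 36.0 kcal/mol barrier at ωB97M-V/def2-TZVP//B3LYP-D3(BJ)/def2-SVP in the gas phase, in free energy (low modes after Grimme, 1 M), above the separated molecules.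

Where does the step lead? The path shows a 3.6 kcal/mol reaction energy at B3LYP-D3(BJ)/def2-SVP in the gas phase, in electronic energy, between the minima at the two ends of the path. It also shows a -2.9 kcal/mol reaction energy at ωB97M-V/def2-TZVP//B3LYP-D3(BJ)/def2-SVP in the gas phase, in electronic energy, between the minima at the two ends of the path. The step ends with a -10.7 kcal/mol reaction energy at ωB97M-V/def2-TZVP//B3LYP-D3(BJ)/def2-SVP in the gas phase, in electronic energy, between the separate, relaxed molecules of the two sides. On the energy of the whole reaction, the blind forecast of -12.0 kcal/mol for the reaction energy in electronic energy between the separate, relaxed molecules of the two sides at ωB97M-V/def2-TZVP//B3LYP-D3(BJ)/def2-SVP in the gas phase was 1.3 kcal/mol too low, which counts as a hit.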